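What happens in `[CH:9]#[N+:8][NH-:6].CCC[CH:1]=[CH2:4]>>CCC[C@H:1]1[CH:9]=[N:8][NH:6][CH2:4]1`, and how far along its path does the saddle point lie among steps of its kind?

Let's start with the bonds. Two new bonds have to be made: C9-C1 and N6-C4. No bond has to break outright. C9-N8 drops from a triple bond to a double bond, and C1-C4 drops to a single bond.

The step drawn here, read from left to right, is a 1,3-dipolar cycloaddition of a nitrile imine to an alkene.

Now take the two molecules one at a time. The nitrile imine is a chain of three heavy atoms, with C9, N8 and N6 in a row. C9 is its carbon end: it bears one hydrogen and is joined to N8 by a triple bond. N8 carries the formal positive charge and bears no hydrogen. N6 is the nitrogen end: it carries the formal negative charge and bears one hydrogen. The two ends, C9 and N6, each have a hydrogen as their one substituent, and no carbon group sits on either.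

The alkene is a chain of five carbons with its double bond at one end. C4 is the methylene end and bears two hydrogens. C1 is the inner alkene carbon and bears one hydrogen and a propyl chain. That propyl chain is the one carbon group on any of the reacting atoms, and its own atoms carry no labels in the reaction as drawn.

Next, pair up the ends. C9 meets C1, and N6 meets C4. The carbon end of the nitrile imine therefore goes to the alkene carbon with the propyl chain, and the nitrogen end goes to the methylene end. At the saddle point the reacting atoms form a ring of five atoms.

The product is a neutral ring of five atoms. Reading round it, we pass C1, C9, N8, N6 and C4, and then return to C1. C9 keeps its hydrogen and has a double bond to N8. N6 keeps its hydrogen and is bonded to N8 and C4. C4 is now a ring methylene. C1 is a stereocentre as drawn, with its hydrogen, the propyl chain and ring bonds to C9 and C4.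

Energies are electronic, at B3LYP-D3(BJ)/def2-SVP in the gas phase, counted from the complex of the two partners; how far a bond has come means the share made of its change in Wiberg bond order between the path's two ends. This step's barrier is 10.9 kcal/mol and its reaction energy -56.2 kcal/mol. The saddle point in numbers: C9-C1 2.29 Å (bond order 0.27) and N6-C4 2.42 Å (bond order 0.23). At the saddle point the two forming bonds have come 25% of their way on the mean; its class, 273 steps computed alike, has a median of 23%, with eight of ten from 19% to 26%: this step lies at the upper edge of that span, within a point of its end. Of these steps the half with a reaction energy of -56.0 kcal/mol or under has its saddle points at a median of 22%, the other half at 25%: in this class the bonds have come less far at the saddle points of the more downhill steps; this step is of the more downhill half. Three classes, computed alike and ordered by their median reaction energies, each with that median and, behind it, the median of how far the bonds have come at its saddle points: this step's class, 273 steps: -56.0 kcal/mol, 23%; a [3,3]-sigmatropic rearrangement of an allylic cyanate or thiocyanate to an isocyanate or isothiocyanate, 162 steps: -29.8 kcal/mol, 38%; a 1,3-dipolar cycloaddition of nitrous oxide to an alkene, 71 steps: +0.9 kcal/mol, 42%. On a next step of this step's class allow for 4 points to either side of the class's median: eight of ten or more of its steps lie within that; less far the more downhill that next step is. At the more reliable ωB97M-V/def2-TZVP the median reaction energy for the 1,3-dipolar cycloaddition of nitrous oxide to an alkene would be about -5 kcal/mol in place of +0.9 kcal/mol, so over half of the steps counted for it are downhill, not uphill.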